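How far along its path does the saddle point of this step lie, and how does it stand among steps of its kind?

Let us take it slowly, and start at the reactant end of the path, before any bond has started to change. There is one molecule there, and the whole reaction as drawn, with its labels, is `c1ccc([C@@:4]23[C@H]4C[C@H]4[C@@H:7]([CH:3]=[N:5]2)[N:2]=[N:9]3)cc1>>c1ccc([C:4]2=[N:5][CH:3]=[CH:7][C@@H]3C[C@@H]32)cc1.[N:2]#[N:9]`. As drawn, from left to right, this step is a retro-Diels-Alder loss of dinitrogen from the bicyclic adduct of an azine and an alkene.

Read the reactant atom by atom. C4 and C7 are its two bridgeheads, and three bridges of two atoms each join them. One bridge runs from C4 through N5 and C3 to C7, with a double bond between C3 and N5. A second runs from C4 through N9 and N2 to C7, with a double bond between the two nitrogens. The third bridge is made of two carbons of a cyclopropane ring, each bearing one hydrogen, and the remaining corner of that ring is a methylene group. Any two bridges close a six-membered ring through the bridgeheads.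

Now look at what sits on the reacting atoms. C4 carries a phenyl group and no hydrogen, and its other three neighbours are N5, N9 and a cyclopropane carbon. C7 carries one hydrogen, and its other three neighbours are C3, N2 and the second cyclopropane carbon. C3 carries one hydrogen. N2 and N9 carry no group at all.

Next, the changes. Two bonds break: C4-N9 and N2-C7. These are the two bonds that hold the nitrogen bridge to the bridgeheads, and with both broken, N2 and N9 leave as a molecule of their own, `[N:2]#[N:9]`. N9-N2 rises to a triple bond. What stays behind is `[CH:3]1=[CH:7][C@@H]2C[C@@H]2[C:4](c2ccccc2)=[N:5]1`. In it, C4-N5 rises to a double bond, C3-N5 drops to a single bond, and C7-C3 rises to a double bond. C4, N5, C3, C7 and the two cyclopropane carbons now make up one six-membered ring, and the cyclopropane ring remains fused to it at those two carbons. The phenyl group stays on C4, and C3 and C7 each keep their one hydrogen.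

At B3LYP-D3(BJ)/def2-SVP in the gas phase: electronic energies, counted from the minimum at the reactant end of the path; a bond's progress is the share made of its change in Wiberg bond order between the path's two ends. The step has a barrier of 1.4 kcal/mol and a reaction energy of -47.6 kcal/mol. At the saddle point C4-N9 measures 1.76 Å (bond order 0.65) and N2-C7 measures 1.71 Å (bond order 0.70). At the saddle point the two breaking bonds have come 23% of their way on the mean; its class, 376 steps computed alike, has a median of 39%, with eight of ten from 36% to 42%: this step lies under the lower end of that span. Halved at the median of their reaction energies, -35.3 kcal/mol, these steps show a median of 38% at the saddle points of the more downhill half and of 39% in the other half: within a point of each other: in this class the two halves do not part; this step is of the more downhill half. Beside two other classes computed alike, from the most downhill on, each with its median reaction energy and the median of how far the bonds have come at its saddle points: this step's class, 376 steps: -35.3 kcal/mol, 39%; a 1,3-dipolar cycloaddition of a nitrone to a nitrile, 68 steps: -16.6 kcal/mol, 40%; a Nazarov cyclisation, 147 steps: -5.0 kcal/mol, 41%. A next step of this step's class has 3 points to allow for around the class's median: eight of ten or more of its steps keep within that.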